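Problem. An aldehyde that carries an amino group on the neighbouring alkene carbon rearranges to a ketene: `C/[CH:2]=[C:8](\N)[CH:1]=O>>C[CH2:2][C:8](N)=[C:1]=O`. How high is the barrier of this step, and where does the transition state stand between the two sides? Unless something else is named, an energy here is an electronic energy at B3LYP-D3/TZVP in the gas phase, and a barrier is counted from the reactant as the data set optimised it on its own. The energies are the RGD1 data set's own, at B3LYP-D3/TZVP; the set assigned the saddle point to this reaction with a trained classifier and reports no path followed from it at a DFT level; bond orders and charges are ours, at B3LYP-D3(BJ)/def2-SVP on the data set's geometries.

Solution. Read the drawn structures side by side. In the reactant, C1 is the aldehyde carbon and holds H1. C1 is bonded to C8, which bears the amino group, and C8 is double-bonded to C2, the alkene carbon with the methyl group. In the product, the former H1 stands on C2, which is now a saturated carbon of an ethyl group, and C1 has become the middle carbon of a ketene. So four bonds are involved. C1-H1 breaks and C2-H1 forms. C8-C2 drops to a single bond, and C8-C1 rises to a double bond. No other atom changes its neighbours, and there is one molecule on each side.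

What kind of transition state does this ask for? H1 goes from C1 to C2, and these two carbons are joined only through C8. The reacting atoms C1, C8, C2 and H1 therefore form a ring of four atoms.

Where does H1 stand between its two carbons at the saddle point? The calculation gives lengths of 1.49 Å for C2-H1 and 1.43 Å for C1-H1 at the transition state. How much bonding does each contact carry? A word on the measures: the charges are IAO charges and the bond orders are of Wiberg's kind, in the IAO basis, at B3LYP-D3(BJ)/def2-SVP on the data set's geometries. For the hydrogen, the calculation gives a bond order of 0.44 for C2-H1 at the transition state and a bond order of 0.43 for C1-H1. On how far these bonds have changed, the two forming and breaking bonds have made 50% of their change in bond order on average. Have the two carbon-carbon bonds of the skeleton changed as well? The calculation finds a bond order of 1.36 for C8-C1 and a bond order of 1.21 for C8-C2. On the position of the transition state: the saddle point is central.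

How high is the climb through this four-membered ring? The calculation gives a barrier of 69.8 kcal/mol in electronic energy at B3LYP-D3/TZVP in the gas phase (above the reactant as the data set optimised it on its own). How do aldehyde and ketene compare in energy? The calculation gives a reaction energy of 16.6 kcal/mol in electronic energy at B3LYP-D3/TZVP in the gas phase (between the molecules of the two sides, each as the data set optimised it on its own). And the way back, from the ketene to the aldehyde? For that direction the calculation gives a reverse barrier of 53.2 kcal/mol in electronic energy at B3LYP-D3/TZVP in the gas phase (above the product as the data set optimised it on its own).

In short: a barrier of 69.8 kcal/mol in electronic energy at B3LYP-D3/TZVP in the gas phase (above the reactant as the data set optimised it on its own); a central transition state.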